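Look first at what sits on the reacting atoms in `C/[N+:2]([O-:7])=[CH:9]/c1ccccc1Cl.[CH:5]#[CH:3]>>C[N:2]1[O:7][CH:3]=[CH:5][C@H:9]1c1ccccc1Cl`. What do you see on the left? N2 carries a methyl group and a formal positive charge, and O7 next to it carries the formal negative charge. C9 bears one hydrogen and an ortho-chlorophenyl ring. And the other molecule? C3 and C5 bear one hydrogen each and no other group.

As drawn, from left to right, this step is a 1,3-dipolar cycloaddition of a nitrone to an alkyne.

Which bonds have to change? C9-C5 forms and O7-C3 forms. C9-N2 drops to a single bond, and C5-C3 drops to a double bond. The product holds a five-membered ring made of N2, O7, C3, C5 and C9.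

How high should this climb be? The forecaster reasoned that an alkyne with no polarizing substituent would favour neither frontier-orbital pairing. It reasoned that the aryl ring would lose part of its conjugation as C9 pyramidalizes. The forecaster expected a large distortion cost for bending the linear alkyne toward the product geometry. It concluded that these effects would push the barrier up.

And how much energy should the step release? The forecaster reasoned that the step should be strongly exothermic because the weak nitrone pi system would be traded for sigma bonds. It expected the weak nitrogen-oxygen single bond and the lost benzylic conjugation to temper this.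

Now to the calculation. Where do you count from? Here, unless something else is named, barriers are counted from the separated molecules and given in electronic energy, in the gas phase, at ωB97M-V/def2-TZVP//B3LYP-D3(BJ)/def2-SVP.

The calculation arrives at a barrier of 14.4 kcal/mol in electronic energy above the separated molecules at ωB97M-V/def2-TZVP//B3LYP-D3(BJ)/def2-SVP in the gas phase. As for the climb, the blind forecast of 15.0 kcal/mol for the barrier in electronic energy above the separated molecules at ωB97M-V/def2-TZVP//B3LYP-D3(BJ)/def2-SVP in the gas phase came out 0.6 kcal/mol too high, which counts as a hit.

Does the number stay put when you change the level? With the saddle point and the minima on both sides kept as optimised at B3LYP-D3(BJ)/def2-SVP, the barrier in electronic energy above the separated molecules in the gas phase comes to 10.6 kcal/mol at B3LYP-D3(BJ)/def2-SVP, 16.8 kcal/mol at B3LYP/6-31G(d), 14.3 kcal/mol at M06-2X/6-311+G(d,p), 12.9 kcal/mol at PBE0-D3(BJ)/def2-TZVP and 14.4 kcal/mol at ωB97M-V/def2-TZVP.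

Take the shifts one at a time. Going from B3LYP-D3(BJ)/def2-SVP to B3LYP/6-31G(d)//B3LYP-D3(BJ)/def2-SVP, in electronic energy in the gas phase, raises the barrier, counted from the separated molecules, by 6.2 kcal/mol. Then, going from B3LYP-D3(BJ)/def2-SVP to M06-2X/6-311+G(d,p)//B3LYP-D3(BJ)/def2-SVP, in electronic energy in the gas phase, raises the barrier, counted from the separated molecules, by 3.7 kcal/mol. And going from B3LYP-D3(BJ)/def2-SVP to PBE0-D3(BJ)/def2-TZVP//B3LYP-D3(BJ)/def2-SVP, in electronic energy in the gas phase, raises the barrier, counted from the separated molecules, by 2.3 kcal/mol.

Where does the step lead?

The path shows a reaction energy that comes to -43.6 kcal/mol in electronic energy between the minima at the two ends of the path at ωB97M-V/def2-TZVP//B3LYP-D3(BJ)/def2-SVP in the gas phase.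

The geometry's own level has a reaction energy that comes to -39.1 kcal/mol in electronic energy between the minima at the two ends of the path at B3LYP-D3(BJ)/def2-SVP in the gas phase.

The two sides show a reaction energy that comes to -48.7 kcal/mol in electronic energy between the separate, relaxed molecules of the two sides at ωB97M-V/def2-TZVP//B3LYP-D3(BJ)/def2-SVP in the gas phase.

The blind forecast of -40.0 kcal/mol for the reaction energy in electronic energy between the separate, relaxed molecules of the two sides at ωB97M-V/def2-TZVP//B3LYP-D3(BJ)/def2-SVP in the gas phase came out 8.7 kcal/mol too high.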